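What has to be known about this molecule, and what can be read from it alone? Begin at the reactant end of the path with `C[C@H:1]1[CH:8]=[C:3](C2CCC2)[CH2:2][C:4]1=[O:6]`, and take the drawing at its word. The reactant holds a five-membered ring. Going round it from C1, the atoms are C8, C3, C2 and C4, and then C1 again. C4 is a carbonyl carbon, double-bonded to O6. C1 carries a methyl group and one hydrogen, and it is a stereocentre. C8 and C3 share the double bond of the ring, C8 with one hydrogen and C3 with a cyclobutyl group, whose own ring has four atoms. C2 is a methylene carbon between C3 and C4.

What does the arrow ask of these atoms? The step as drawn is `C[C@H:1]1[CH:8]=[C:3](C2CCC2)[CH2:2][C:4]1=[O:6]>>C/[CH:1]=[CH:8]\[C:3](C1CCC1)=[CH2:2].[C-:4]#[O+:6]`. On the right the five-membered ring is gone, and an open chain and carbon monoxide stand in its place. Two bonds break, C1-C4 and C2-C4. C1-C8 rises to a double bond. C3-C2 rises to a double bond. C8-C3 drops to a single bond. C4 and O6 leave as `[C-:4]#[O+:6]`, drawn with a triple bond, a negative formal charge on C4 and a positive one on O6. The methyl group stays on C1 and the cyclobutyl group on C3, in `C=C(/C=C\C)C1CCC1`. 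

The step drawn here, read from left to right, is a cheletropic loss of carbon monoxide from a cyclic ketone to a diene.

The drawing leaves three things open. How high is the barrier? Where along the path does the transition state lie? And do the two bonds to C4 change together or one after the other?

A number needs its terms stated. Here, energies are given in electronic energy at B3LYP-D3(BJ)/def2-SVP in the gas phase, unless something else is named, and a barrier is counted from the minimum at the reactant end of the path. In the same way, the charges are IAO charges and the bond orders are of Wiberg's kind, in the IAO basis.

The thing to look at along the path is the pair of bonds that hold C4 in the ring. 24% into the stretch of the path in which the bonds change, the electronic energy at B3LYP-D3(BJ)/def2-SVP in the gas phase stands at 38.9 kcal/mol above the minimum at the reactant end of the path; C1-C4 is 1.81 Å long (bond order 0.77), C2-C4 is 1.85 Å long (0.75).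

Now the height of the step. The calculation arrives at a 57.1 kcal/mol barrier in electronic energy above the minimum at the reactant end of the path at B3LYP-D3(BJ)/def2-SVP in the gas phase. Beside it stands a 60.4 kcal/mol barrier in electronic energy above the minimum at the reactant end of the path at ωB97M-V/def2-TZVP//B3LYP-D3(BJ)/def2-SVP in the gas phase.

Next, the place of that summit: where on the path does it stand, and how far have the bond changes come by then? The transition state comes at 54% of the stretch of the path in which the bonds change. Judged by how far the bond changes have come, the transition state is late.

Now each of the two bonds to C4 has to be followed on its own. In the calculation, C1-C4 is half changed at 48% of the stretch of the path in which the bonds change, and C2-C4 is half changed at 46% of that stretch. What about the saddle point itself? At the transition state, C2-C4 and C1-C4 are about equally far along. And how many stages does the path have? Along the path the bonds change in one stage.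

One look at the molecule at the top remains: how long are the bonds to C4 there, and what is left of their bond orders? 54% into the stretch of the path in which the bonds change, the electronic energy at B3LYP-D3(BJ)/def2-SVP in the gas phase stands at 57.1 kcal/mol above the minimum at the reactant end of the path; C1-C4 is 2.13 Å long (bond order 0.39), C2-C4 is 2.17 Å long (0.38).

At 54% of that stretch the path is not yet at its end: the energy there lies 28.0 kcal/mol above the minimum at the product end of the path. The calculation finds a reaction energy in electronic energy between the minima at the two ends of the path at B3LYP-D3(BJ)/def2-SVP in the gas phase that comes to 29.1 kcal/mol.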